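Take the groups around the reacting atoms in this reaction: `CC(=O)[N:1]=[S@:5](C(F)F)[CH2:8][C:7](C)=[CH2:4]>>CC(=O)[N:1]([CH2:4][C:7](C)=[CH2:8])[S:5]C(F)F`. As drawn, from left to right, this step is a [2,3] rearrangement of an allyl sulfilimine to an N-allyl sulfenamide. In the reactant, N1 carries an acetyl group and is drawn double-bonded to S5. S5 also carries a difluoromethyl group and the allyl chain, and it is drawn as a stereocentre. That chain is attached through the methylene C8, which is joined to C7. C7 bears a methyl group and is drawn double-bonded to the terminal methylene C4. The new bond C4-N1 forms between the terminal methylene and nitrogen. C8-S5 breaks, taking the chain off sulfur. C7-C8 rises to a double bond, and C4-C7 drops to a single bond. The nitrogen-sulfur bond is drawn double in the reactant and single in the product. In the product, N1 bears the acetyl group, S5 and C4; S5 bears N1 and the difluoromethyl group; and C8 is the new terminal methylene. Both barriers are electronic energies in the gas phase, counted from the reactant at its lowest located minimum, on geometries from B3LYP-D3(BJ)/def2-SVP. This step's barrier is 12.8 kcal/mol at B3LYP-D3(BJ)/def2-SVP and 23.2 kcal/mol at ωB97M-V/def2-TZVP: it moves by +10.4 kcal/mol. Computed alike, 70 steps of its class show a median move of +10.6 kcal/mol; between +9.0 kcal/mol and +12.0 kcal/mol fall eight of ten moves: this step lies inside that span. What to allow for on a next step of this class computed alike: 1.6 kcal/mol around the barrier at B3LYP-D3(BJ)/def2-SVP with the class's median added, as in eight of ten or more of these steps. By themselves this step's two barriers differ by 10.4 kcal/mol; once the median is added the distance is 0.2 kcal/mol (the sum: 23.4 kcal/mol): within the allowance. This step is one of the 70 steps counted.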